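What can be read off the drawings before any number is asked for? The diene `C[C:9](=[CH2:7])/[CH:3]=[CH:6]/C` carries a methyl group on C9 and another on C6; its other end, C7, is a plain methylene carbon. The alkene `O=[N+]([O-])[CH:5]=[CH2:1]` has the nitro group on C5, and C1 is an unsubstituted methylene end. Two carbon-carbon bonds must form, one at each end of the diene, and a cyclohexene results.

Which end meets which? That is the fork. In path 1 and path 2 the new bonds are C7-C1 and C6-C5, and the nitro-bearing carbon ends up next to the methyl-bearing C6, as in `C[C:9]1=[CH:3][C@H:6](C)[C@H:5]([N+](=O)[O-])[CH2:1][CH2:7]1` and `C[C:9]1=[CH:3][C@@H:6](C)[C@H:5]([N+](=O)[O-])[CH2:1][CH2:7]1`. In path 3 and path 4 the new bonds are C7-C5 and C6-C1, and the two substituted carbons are separated by C1 in the ring, as in `C[C:9]1=[CH:3][C@@H:6](C)[CH2:1][C@@H:5]([N+](=O)[O-])[CH2:7]1` and `C[C:9]1=[CH:3][C@H:6](C)[CH2:1][C@@H:5]([N+](=O)[O-])[CH2:7]1`. Within each pair the bonds are the same and only the name of the approach differs: path 1 and path 3 are endo, path 2 and path 4 are exo. In every path the reacting atoms form a ring of six atoms at the transition state, C9-C3 rises to a double bond, and C7-C9, C3-C6 and C5-C1 each drop to a single bond.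

The open questions are these. How far have the new bonds come at each saddle point? Do the two of them move evenly? How high is each barrier from the common zero? Does the energy of the product tell the four apart?

To speak of progress a convention is needed: charges are IAO charges and bond orders are Wiberg bond orders in the IAO basis, at B3LYP-D3(BJ)/def2-SVP. On the position of the saddle points, the transition state is early in all four paths. For the endo approach of the first pairing, the two forming bonds have made 32% of their change in bond order on average at the transition state of path 1, and for its exo partner the two forming bonds have made 33% of their change in bond order on average at the transition state of path 2. With the other pairing of ends, the two forming bonds have made 33% of their change in bond order on average at the transition state of path 3, and the two forming bonds have made 34% of their change in bond order on average at the transition state of path 4.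

An average hides what each bond does by itself. What has to be known next is the balance within each pair of new bonds. The calculation finds that at the transition state of path 1, C7-C1 is further along than C6-C5. Likewise, C7-C1 is further along than C6-C5 at the transition state of path 2. A single measure set side by side for all four reads, in rising order of the synchronicity at the transition state: path 1, 0.53, and path 2, 0.58, about the same; path 3, 0.79, and path 4, 0.82, about the same.

Where does the charge sit on the alkene carbons at these points? Path 1 shows a charge of -0.24 e on C1 at the transition state of path 1 and a charge of -0.14 e on C5. Path 3 shows a charge of -0.27 e on C1 at the transition state of path 3 and a charge of -0.11 e on C5.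

Now the energies, and a sceptic wants the convention stated beforehand: unless something else is named, an energy here is an electronic energy at ωB97M-V/def2-TZVP on geometries from B3LYP-D3(BJ)/def2-SVP in the gas phase, and a barrier is counted from the separated molecules. The four barriers come out, in rising order of the barrier in electronic energy above the separated molecules at ωB97M-V/def2-TZVP//B3LYP-D3(BJ)/def2-SVP in the gas phase: path 1, 12.7 kcal/mol, and path 2, 13.4 kcal/mol, about the same; path 3, 15.1 kcal/mol; path 4, 16.4 kcal/mol. Between the two approaches of the first pairing, the barrier in electronic energy above the separated molecules at ωB97M-V/def2-TZVP//B3LYP-D3(BJ)/def2-SVP in the gas phase of path 2 and that of path 1 lie 0.7 kcal/mol apart, which counts as about the same. Between the two endo approaches, the barrier in electronic energy above the separated molecules at ωB97M-V/def2-TZVP//B3LYP-D3(BJ)/def2-SVP in the gas phase of path 1 lies 2.4 kcal/mol below that of path 3. Across the whole fork the computed values span a range of 3.7 kcal/mol between the lowest and the highest value of the barrier in electronic energy above the separated molecules at ωB97M-V/def2-TZVP//B3LYP-D3(BJ)/def2-SVP in the gas phase in the series.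

Do the products separate the paths? The reaction energies stand, in rising order of the reaction energy in electronic energy between the separate, relaxed molecules of the two sides at ωB97M-V/def2-TZVP//B3LYP-D3(BJ)/def2-SVP in the gas phase: path 2, -51.0 kcal/mol, and path 3, -50.5 kcal/mol, and path 1, -50.2 kcal/mol, and path 4, -50.2 kcal/mol, about the same.

How do the barriers look at the level of the geometries themselves? Path 1 has a 4.0 kcal/mol barrier in electronic energy above the separated molecules at B3LYP-D3(BJ)/def2-SVP in the gas phase on path 1. Path 2 has a 4.7 kcal/mol barrier in electronic energy above the separated molecules at B3LYP-D3(BJ)/def2-SVP in the gas phase on path 2. Path 3 has a 7.4 kcal/mol barrier in electronic energy above the separated molecules at B3LYP-D3(BJ)/def2-SVP in the gas phase on path 3. Path 4 has a 9.2 kcal/mol barrier in electronic energy above the separated molecules at B3LYP-D3(BJ)/def2-SVP in the gas phase on path 4.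

What remains is the verdict, and on that path 1 and path 2 lie too close to name a winner.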